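I start with the ring of six reacting atoms at the saddle point, in this step: `O=C[c:7]1[cH:5][cH:1]o[cH:3]1.FC(F)C[CH:9]=[O:2]>>O=C[C:7]1=[CH:5][C@H:1]2O[C@@H:3]1[O:2][C@@H:9]2CC(F)F`. Those atoms are C1, C5, C7, C3, O2 and C9. I read the partners next. In `O=C[c:7]1[cH:5][cH:1]o[cH:3]1` the five-membered ring holds one oxygen, and C1 and C3 are the two carbons bonded to it. C7 carries the formyl group. In `[O:2]=[CH:9]CC(F)F` C9 and O2 are the carbonyl pair, and C9 carries the difluoroethyl chain.

Now I commit to the bond changes. C1-C9 forms. C3-O2 forms. C5-C7 rises to a double bond. C1-C5 drops to a single bond. C7-C3 drops to a single bond. C9-O2 drops to a single bond. The ring oxygen stays bonded to C1 and C3, and in the product it is a bridge between them. The step drawn here, read from left to right, is a hetero-Diels-Alder reaction of a diene with a heterodienophile.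

The saddle point and the minima on both sides were optimised at B3LYP-D3(BJ)/def2-SVP. Every other level here is a single point on those structures. So I have three questions. How high is the barrier at each level? What is the reaction energy at each level? How far does each barrier stand from the one at the geometry's own level?

Energies are given in electronic energy at B3LYP-D3(BJ)/def2-SVP in the gas phase and a barrier is counted from the separated molecules, unless something else is named. I begin with a barrier of 23.7 kcal/mol in electronic energy above the separated molecules at B3LYP-D3(BJ)/def2-SVP in the gas phase. Next comes a barrier of 30.4 kcal/mol in electronic energy above the separated molecules at B3LYP/def2-SVP//B3LYP-D3(BJ)/def2-SVP in the gas phase. I move to another level and get a barrier of 23.3 kcal/mol in electronic energy above the separated molecules at PBE0-D3(BJ)/def2-TZVP//B3LYP-D3(BJ)/def2-SVP in the gas phase. Three single points remain, one level with one basis set after another. The first brings a barrier of 21.9 kcal/mol in electronic energy above the separated molecules at M06-2X/6-31G(d)//B3LYP-D3(BJ)/def2-SVP in the gas phase. The second brings a barrier of 24.8 kcal/mol in electronic energy above the separated molecules at M06-2X/6-311+G(d,p)//B3LYP-D3(BJ)/def2-SVP in the gas phase. The third brings a barrier of 26.6 kcal/mol in electronic energy above the separated molecules at M06-2X/def2-TZVP//B3LYP-D3(BJ)/def2-SVP in the gas phase.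

Now the reaction energies, in the same order. I begin with a 3.4 kcal/mol reaction energy in electronic energy between the separate, relaxed molecules of the two sides at B3LYP-D3(BJ)/def2-SVP in the gas phase. Next comes a 9.6 kcal/mol reaction energy in electronic energy between the separate, relaxed molecules of the two sides at B3LYP/def2-SVP//B3LYP-D3(BJ)/def2-SVP in the gas phase. After that I have a -0.9 kcal/mol reaction energy in electronic energy between the separate, relaxed molecules of the two sides at PBE0-D3(BJ)/def2-TZVP//B3LYP-D3(BJ)/def2-SVP in the gas phase. The three remaining single points give a -3.7 kcal/mol reaction energy in electronic energy between the separate, relaxed molecules of the two sides at M06-2X/6-31G(d)//B3LYP-D3(BJ)/def2-SVP in the gas phase, then a 0.3 kcal/mol reaction energy in electronic energy between the separate, relaxed molecules of the two sides at M06-2X/6-311+G(d,p)//B3LYP-D3(BJ)/def2-SVP in the gas phase. The last of them gives a 1.8 kcal/mol reaction energy in electronic energy between the separate, relaxed molecules of the two sides at M06-2X/def2-TZVP//B3LYP-D3(BJ)/def2-SVP in the gas phase.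

That leaves the shifts of the barrier, and I keep the order. The dispersion term comes up for its own line. At B3LYP-D3(BJ)/def2-SVP, in electronic energy, the D3(BJ) dispersion term lowers the barrier, counted from the separated molecules, by 6.7 kcal/mol. I turn to the other levels one at a time. From B3LYP-D3(BJ)/def2-SVP to PBE0-D3(BJ)/def2-TZVP//B3LYP-D3(BJ)/def2-SVP the barrier, counted from the separated molecules, moves by 0.4 kcal/mol: the two values count as about the same; both barriers are in electronic energy in the gas phase. From B3LYP-D3(BJ)/def2-SVP to M06-2X/6-31G(d)//B3LYP-D3(BJ)/def2-SVP the barrier, counted from the separated molecules, falls by 1.8 kcal/mol; both barriers are in electronic energy in the gas phase. From B3LYP-D3(BJ)/def2-SVP to M06-2X/6-311+G(d,p)//B3LYP-D3(BJ)/def2-SVP the barrier, counted from the separated molecules, rises by 1.1 kcal/mol; both barriers are in electronic energy in the gas phase. From B3LYP-D3(BJ)/def2-SVP to M06-2X/def2-TZVP//B3LYP-D3(BJ)/def2-SVP the barrier, counted from the separated molecules, rises by 2.9 kcal/mol; both barriers are in electronic energy in the gas phase.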